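Here is the step on the board today: `C[N:6]1[C:3](=[O:5])[C:1](=O)[CH:9]=[C:7]1c1c(F)c(F)c(F)c(F)c1F>>C/[N:6]=[C:7](\c1c(F)c(F)c(F)c(F)c1F)[CH:9]=[C:1]=O.[C-:3]#[O+:5]`. The forecaster pictured C3 leaving with O5 and the lone pair of N6 pushing into a new double bond to C7. As drawn, from left to right, this step is a loss of carbon monoxide from a pyrrole-2,3-dione to an imidoylketene.

What can you read off the drawing yourself? The ring has five members and carries two neighbouring carbonyl groups. C3 bears O5 and stands between N6 and C1. N6 bears the methyl group and C7 bears the pentafluorophenyl group. Two bonds break, N6-C3 and C3-C1. On the right of the arrow N6-C7 rises to a double bond, C1-C9 rises to a double bond, C3-O5 rises to a triple bond and C9-C7 drops to a single bond.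

What should you make of the two breaking bonds with only a drawing in hand? The forecaster reasoned that C3-C1 would be weak because it linked two electron-poor carbonyl carbons. It expected that bond to be nearly gone at the saddle point. The forecaster expected N6-C3 to resist as an amide-type bond with double-bond character from the nitrogen lone pair. It still expected substantial stretching there.

And where on the coordinate should the saddle point sit? The forecaster reasoned that the step would be electronically uphill. It argued that a strong ring carbon-carbon bond and an amide bond would be traded for a ketene and free carbon monoxide. The forecaster concluded that the transition state would be late. What about the height? The forecaster thought that the pentafluorophenyl group would withdraw electron density and raise the barrier a little. From all of this it guessed a number for the barrier.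

Now open the calculation and go through it item by item. Start from the reactant, where the ring shows N6-C3 measuring 1.40 Å at the reactant end of the path and C3-C1 measuring 1.57 Å. Move to the transition state, and you meet N6-C3 measuring 2.08 Å at the transition state. The forecast of 1.72 Å for N6-C3 was 0.36 Å too short. And the other breaking bond? The optimised structure has C3-C1 measuring 2.23 Å. For this bond, the forecast of 2.10 Å for C3-C1 was 0.13 Å too short, which counts as a hit.

Lengths are one view of the bonds. Before you read any bond order, settle the terms: by bond order is meant the Wiberg bond order in the IAO basis, by charge the IAO charge, at B3LYP-D3(BJ)/def2-SVP. At the transition state the two breaking bonds have a bond order of 0.32 for N6-C3 at the transition state and a bond order of 0.27 for C3-C1. Elsewhere in the ring the calculation has a bond order of 1.68 for N6-C7, a bond order of 1.49 for C1-C9 and a bond order of 1.17 for C9-C7. The leaving carbonyl shows a bond order of 2.33 for C3-O5.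

Now look at the atoms themselves. The carbon that leaves gives you C3 with a charge of 0.38 e at the reactant end of the path and C3 with a charge of 0.19 e at the transition state. Its carbonyl neighbour gives you C1 with a charge of 0.31 e at the reactant end of the path and C1 with a charge of 0.44 e at the transition state. The ring nitrogen gives you N6 with a charge of -0.16 e at the reactant end of the path and N6 with a charge of -0.22 e at the transition state.

How far along is each breaking bond? N6-C3 has covered 73% of the way to its product bond order. C3-C1 has covered 69% of the way to its product bond order. On average the two breaking bonds stand at 71% of their change in bond order. The pair also carries a synchronicity of 0.97 at the transition state. Along the path the bonds change in one stage. Where, then, does the saddle point stand? The blind forecast that the transition state would be late holds: the saddle point is late.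

Now for the energies, and one convention comes in here: the level is ωB97M-V/def2-TZVP//B3LYP-D3(BJ)/def2-SVP in the gas phase and the energies are given in electronic energy with zero-point energy, unless something else is named; a barrier is counted from the reactant at its lowest located minimum. Compare the two ends of the drawing, and the calculation has a reaction energy of 22.8 kcal/mol in electronic energy with zero-point energy between the separate, relaxed molecules of the two sides at ωB97M-V/def2-TZVP//B3LYP-D3(BJ)/def2-SVP in the gas phase. What happens to the climb when a continuum medium surrounds the molecule? Going from the gas phase to the SMD (solvation model based on density) continuum model of toluene at B3LYP-D3(BJ)/def2-SVP, in electronic energy, raises the barrier, counted from the reactant at its lowest located minimum, by 4.3 kcal/mol. Going from the gas phase to the SMD (solvation model based on density) continuum model of acetonitrile at B3LYP-D3(BJ)/def2-SVP, in electronic energy, raises the barrier, counted from the reactant at its lowest located minimum, by 6.5 kcal/mol. Last comes the barrier itself, across five methods. Keeping the structures of the saddle point and of the minima on both sides as B3LYP-D3(BJ)/def2-SVP gave them, the barrier in electronic energy with zero-point energy above the reactant at its lowest located minimum in the gas phase is 40.2 kcal/mol at B3LYP-D3(BJ)/def2-SVP, 38.3 kcal/mol at B3LYP/6-31G(d), 37.9 kcal/mol at M06-2X/6-311+G(d,p), 47.6 kcal/mol at PBE0-D3(BJ)/def2-SVP and 38.5 kcal/mol at ωB97M-V/def2-TZVP. The blind forecast of 36.0 kcal/mol for the barrier in electronic energy with zero-point energy above the reactant at its lowest located minimum at ωB97M-V/def2-TZVP//B3LYP-D3(BJ)/def2-SVP in the gas phase was 2.5 kcal/mol too low.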